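`[CH2:1]=[N+:7]=[N-:5].CC(=O)c1ccc([C:2]#[CH:9])cc1`

One group is different, and nothing else. The alkyne carbon C2 carries 4-acetylphenyl in one reaction and pentafluorophenyl in the other.

I write both out. The 4-acetylphenyl reaction is `[CH2:1]=[N+:7]=[N-:5].CC(=O)c1ccc([C:2]#[CH:9])cc1>>CC(=O)c1ccc([C:2]2=[CH:9][CH2:1][N:7]=[N:5]2)cc1`. The pentafluorophenyl reaction is `[CH2:1]=[N+:7]=[N-:5].Fc1c(F)c(F)c([C:2]#[CH:9])c(F)c1F>>Fc1c(F)c(F)c([C:2]2=[CH:9][CH2:1][N:7]=[N:5]2)c(F)c1F`. The partner in both is `C=[N+]=[N-]`.

Now I place the change. C1 and N5 are the two ends of the partner, joined through N7. C1 meets C9, and N5 meets C2. Two bonds form, C1-C9 and N5-C2, and a ring of five atoms closes: C2, C9, C1, N7, N5. The group sits directly on C2, a reacting atom that takes a new bond. C9 is its neighbour and takes the other new bond.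

What does the swap do to the barrier? Which new bond has come further at each transition state? What charge sits on C9? Where does each reaction end? I take these in turn.

The barrier comes now, and I need the ground rules for it. The level is ωB97M-V/def2-TZVP//B3LYP-D3(BJ)/def2-SVP in the gas phase and the energies are given in electronic energy, unless something else is named; a barrier is counted from the separated molecules. From the pentafluorophenyl member to the 4-acetylphenyl member the barrier in electronic energy above the separated molecules at ωB97M-V/def2-TZVP//B3LYP-D3(BJ)/def2-SVP in the gas phase goes up by 1.9 kcal/mol, from 13.9 kcal/mol to 15.8 kcal/mol.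

Now I look inside each transition state. The bond orders are of Wiberg's kind, in the IAO basis and the charges are IAO charges, at B3LYP-D3(BJ)/def2-SVP. At each one the reacting atoms form a ring of five atoms. The swapped group stands on C2, and the new bond at C2 is N5-C2. I ask about that bond now, set against C1-C9. C1-C9 is further along than N5-C2 at the transition state of the 4-acetylphenyl member. At the transition state of the pentafluorophenyl member, N5-C2 is less advanced than C1-C9.

Where on the path do these saddle points stand? The transition state is early in both members.

Next I check how far each new bond has come and what charges sit on the ring atoms. The two members are about the same in the share of its change in bond order that C1-C9 has made, the share of its change in bond order that N5-C2 has made, the charge on C1, the charge on N5 and the charge on C2, all at the transition state.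

I turn to C9, the neighbour of C2. The charge on C9 at the transition state of the pentafluorophenyl member, -0.19 e, is more positive than that at the transition state of the 4-acetylphenyl member, -0.22 e.

Now the end of the path, with the ring closed and both new bonds in place. The reaction energy in electronic energy between the separate, relaxed molecules of the two sides at ωB97M-V/def2-TZVP//B3LYP-D3(BJ)/def2-SVP in the gas phase for the pentafluorophenyl member, -56.8 kcal/mol, is higher than that for the 4-acetylphenyl member, -58.1 kcal/mol.

One more pair of barriers remains for me to read. The barrier in electronic energy above the separated molecules at B3LYP-D3(BJ)/def2-SVP in the gas phase for the 4-acetylphenyl member, 11.5 kcal/mol, is higher than that for the pentafluorophenyl member, 10.2 kcal/mol.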